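On seeing `N#CC1(C#N)C[C:2](=[S:5])C1.C1CC1[C:8](=[O:9])[O:4][OH:1]>>N#CC1(C#N)C[C:2](=[S:5]=[O:1])C1.C1CC1[C:8]([OH:9])=[O:4]`, the forecaster thought at once of the thiocarbonyl sulfur as a good nucleophile toward electrophilic oxygen. As drawn, from left to right, this step is an oxidation of a thiocarbonyl compound at sulfur to a sulfine (a thiocarbonyl oxide) by a peracid. Partner A is `N#CC1(C#N)C[C:2](=[S:5])C1`, which bears C2 and S5, and partner B is `[O:9]=[C:8]([O:4][OH:1])C1CC1`, which bears O1, H1, O4, C8 and O9.

What can be read off the drawing before any estimate? S5 is doubly bonded to C2 in a four-membered ring, and the ring carbon opposite C2 bears two cyano groups. In partner B a cyclopropyl group stands on C8, which carries O9 as its carbonyl oxygen and O4 as the start of the chain O4, O1, H1. Two bonds form, S5-O1 and H1-O9, and two break, O1-H1 and O1-O4. C8-O9 drops to a single bond and O4-C8 rises to a double bond. Three things have to be known: how high the barrier stands, how long the changing bonds are at the transition state, and where on the path that state lies.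

The forecaster reasoned from that nucleophile toward the barrier. The two cyano groups should pull some density off S5 through the carbon-sulfur double bond. The forecaster judged that this effect would be small at a distance of two carbons. The cyclopropyl group on C8 was thought to do very little to the leaving ability of the carboxylate fragment. The forecaster concluded with one figure for the barrier. The forecaster reasoned that a willing sulfur and a weak oxygen-oxygen bond should bring the transition state early. S5-O1 would still stretch well beyond its finished length at that point. H1 was thought to trail the heavy atoms. The forecaster inferred that O1-H1 would have grown by very little.

Is there a single saddle point to speak of? The optimised structure has a single imaginary frequency of 366i cm-1. Which motions fill that mode? Of the stretching of the four forming and breaking bonds in the imaginary mode, S5-O1 makes up 49%, and of the stretching of the four forming and breaking bonds in the imaginary mode, O1-O4 makes up 44%. For the two bonds to H1, of the stretching of the four forming and breaking bonds in the imaginary mode, O1-H1 makes up 1%, and of the stretching of the four forming and breaking bonds in the imaginary mode, H1-O9 makes up 6%.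

How far apart are sulfur and oxygen at this point? The saddle geometry has S5-O1 measuring 2.06 Å at the transition state. The forecast of 2.05 Å for S5-O1 proved 0.01 Å too short, which counts as a hit. For scale, the finished sulfine has S5-O1 measuring 1.52 Å at the product end of the path. What has happened to the hydrogen on O1? The path opens with O1-H1 measuring 0.99 Å at the reactant end of the path and arrives at O1-H1 measuring 1.02 Å at the transition state. The forecast of 1.02 Å for O1-H1 proved exactly right, which counts as a hit. Where does that hydrogen stand with respect to O9? Here H1-O9 at the transition state, 1.58 Å, is longer than O1-H1, 1.02 Å, and the finished acid has H1-O9 measuring 1.00 Å at the product end of the path. And the peroxide link? It starts with O1-O4 measuring 1.43 Å at the reactant end of the path and stands at O1-O4 measuring 1.89 Å at the transition state.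

What do these geometries cost in energy? Terms first: unless the sentence names something else, read every energy as electronic energy at ωB97M-V/def2-TZVP on geometries from B3LYP-D3(BJ)/def2-SVP in the gas phase and every barrier as measured from the separated molecules. The whole step comes to a -44.8 kcal/mol reaction energy at ωB97M-V/def2-TZVP//B3LYP-D3(BJ)/def2-SVP in the gas phase, in electronic energy, between the separate, relaxed molecules of the two sides. Reaching the saddle geometry has a price on each side, and partner A asks for 0.5 kcal/mol of electronic energy to distort partner A into its transition-state shape at B3LYP-D3(BJ)/def2-SVP in the gas phase. Partner B asks for 31.3 kcal/mol of electronic energy to distort partner B into its transition-state shape at B3LYP-D3(BJ)/def2-SVP in the gas phase. Set against that stands an electronic interaction energy of -22.3 kcal/mol between the two distorted partners at the transition state at B3LYP-D3(BJ)/def2-SVP in the gas phase. How high is the barrier itself? One value is a 9.6 kcal/mol barrier at B3LYP-D3(BJ)/def2-SVP in the gas phase, in electronic energy, above the separated molecules. The second value is a 20.1 kcal/mol barrier at ωB97M-V/def2-TZVP//B3LYP-D3(BJ)/def2-SVP in the gas phase, in electronic energy, above the separated molecules. The blind forecast of 12.0 kcal/mol for the barrier in electronic energy above the separated molecules at ωB97M-V/def2-TZVP//B3LYP-D3(BJ)/def2-SVP in the gas phase proved 8.1 kcal/mol too low.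

A convention is needed for the bonds themselves: by bond order is meant the Wiberg bond order in the IAO basis, by charge the IAO charge, at B3LYP-D3(BJ)/def2-SVP. The bond order of H1-O9 at the transition state, 0.18, is smaller than that of S5-O1, 0.52. The bond order of O1-H1 at the transition state, 0.68, is larger than that of O1-O4, 0.45. The neighbouring bonds show O4-C8 with a bond order of 1.34 at the transition state, C8-O9 with a bond order of 1.53 and C2-S5 with a bond order of 1.81. Has charge crossed between the partners? Partner A has given up 0.47 e of charge at the transition state, and partner B has taken up 0.47 e of charge at the transition state.

How much of each change is done at the saddle point? S5-O1 has made 43% of its change in bond order at the transition state, and O1-O4 has made 54% of its change in bond order. On the side of the hydrogen, O1-H1 has made 12% of its change in bond order, and H1-O9 has made 18% of its change in bond order. In what sequence do the bonds move? Along the path S5-O1 changes before O1-H1, and along the path O1-H1 lags behind O1-O4. Along the path H1-O9 and O1-H1 change together. Does the path pause anywhere? Along the path the bonds change in one stage. The structure has a synchronicity of 0.65 at the transition state, and one average remains to be stated. The four forming and breaking bonds have made 32% of their change in bond order on average at the transition state. Where on the path, then, does this structure lie? The blind forecast that the transition state would be early holds: the saddle point is early.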